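Each partner carries one methyl group directly on a reacting carbon, and the reaction as drawn is `C[CH:8]=[N+:5]=[N-:9].C[C:2]1=[CH:4]C1>>C[C@@H:8]1[N:5]=[N:9][C@H:4]2C[C@@:2]12C`.

As drawn, from left to right, this step is a 1,3-dipolar cycloaddition of a diazo compound to an alkene.

In `C[CH:8]=[N+:5]=[N-:9]` the carbon C8 bears the methyl group and one hydrogen, and a double bond joins it to N5. N5 carries the formal plus charge and is joined by a double bond to the end nitrogen N9, which carries the formal minus charge. In `C[C:2]1=[CH:4]C1` the double bond C2-C4 lies inside a three-membered ring, and a methylene carbon bonded to both C2 and C4 closes that ring. C2 bears the methyl group and no hydrogen, while C4 bears one hydrogen.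

The two ends of the diazo unit are C8 and N9. As drawn, C8 joins the methyl-bearing C2, and N9 joins the hydrogen-bearing C4. Two bonds form: C8-C2 and N9-C4. C8-N5 drops to a single bond, and C2-C4 drops to a single bond. N5-N9 is drawn double on both sides of the arrow, and the formal charges on N5 and N9 are absent from `C[C@@H]1N=N[C@H]2C[C@@]12C`.

New in the product is a five-membered ring of C8, N5, N9, C4 and C2, fused to the three-membered ring along C2-C4. C2 now bears four carbons: its methyl group, the methylene carbon, C4 and C8. C8 keeps its methyl group and hydrogen, C4 keeps its hydrogen and now bears N9, and all three carbons are drawn as stereocentres.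

Geometries from B3LYP-D3(BJ)/def2-SVP; on them electronic energies in the gas phase, barriers from the separated molecules.

The barrier of this step: 7.3 kcal/mol at B3LYP-D3(BJ)/def2-SVP; 10.4 kcal/mol at ωB97M-V/def2-TZVP; the move, +3.1 kcal/mol.

Eight of ten of the 633 steps of its class computed alike show a move between +3.2 kcal/mol and +5.8 kcal/mol, with a median of +4.0 kcal/mol: this step lies under the lower end of that span.

In eight of ten or more of these steps the class's median, added to the barrier at B3LYP-D3(BJ)/def2-SVP, gave the barrier at ωB97M-V/def2-TZVP to within 1.8 kcal/mol: on a next step of the class computed alike allow for that much.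

This step's own sum, 11.3 kcal/mol, misses its barrier at ωB97M-V/def2-TZVP by 0.9 kcal/mol: within the allowance.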